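Which bonds have to be made and broken, atom by atom, to go from left to right in `C1CC1[N+:1](=[CH2:6])[O-:7].COC[N:9]=[CH2:2]>>COC[N:9]1[CH2:6][N:1](C2CC2)[O:7][CH2:2]1`? As drawn, from left to right, this step is a 1,3-dipolar cycloaddition of a nitrone to an imine. The bonds to be made are C6-N9 and O7-C2. The other drawn changes remove no connection between atoms: C6-N1 drops to a single bond, and N9-C2 drops to a single bond. The nitrone `[CH2:6]=[N+:1]([O-:7])C1CC1` brings three reacting atoms in a row: the methylene carbon C6, double-bonded to N1; N1 itself, with a formal positive charge and a cyclopropyl group as its third substituent; and O7, single-bonded to N1, with a formal negative charge. The imine `[CH2:2]=[N:9]COC` brings two: N9, which carries a methoxymethyl group, and the methylene carbon C2, double-bonded to N9. The product `COC[N:9]1[CH2:2][O:7][N:1](C2CC2)[CH2:6]1` is a saturated ring of five atoms, running N9, C6, N1, O7, C2 and back to N9. N1 and O7 bear no formal charge in it. Every barrier is taken from the separated molecules; one level serves throughout, B3LYP-D3(BJ)/def2-SVP, and the energies are electronic; a solvent model enters by single points alone, on the geometries optimised in the gas phase. The path computed for this step runs through the exo saddle point. From the gas phase to a conductor-like polarizable continuum model of toluene this step's barrier goes from 9.9 kcal/mol to 11.4 kcal/mol, a shift of +1.5 kcal/mol with the change of medium. With 65 steps of this class counted, the shift of the barrier has +1.9 kcal/mol as its median and +1.2 kcal/mol to +2.5 kcal/mol as the span of eight in ten; this step belongs to those counted and lies within that span. Should a further step of the class come up, the class's rule gives that step's barrier in the conductor-like model of toluene as the one in the gas phase plus 1.9 kcal/mol, plus or minus 0.7 kcal/mol, the farthest that the span runs from its median; such a margin leaves the continuum model's own error aside. On the present step 9.9 kcal/mol plus 1.9 kcal/mol comes out at 11.8 kcal/mol, beside 11.4 kcal/mol computed in the conductor-like model of toluene, so that 0.4 kcal/mol lies between the two, inside the margin; without the 1.9 kcal/mol of the rule the gap is 1.5 kcal/mol.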